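Which groups sit on or next to the reacting atoms? The diene `CO[C:9]1=[CH:2][CH:5]=[CH:4]C1` is a ring of five carbon atoms. A methoxy group stands on C9, at one end of the diene, and C4, at the other end, bears a hydrogen. C2 and C5, the inner diene carbons, bear one hydrogen each. The ring's methylene carbon is bonded to both C9 and C4. In the alkyne `N#C[C:7]#[C:6]C#N`, C7 and C6 each carry one cyano group.

The step as drawn is `CO[C:9]1=[CH:2][CH:5]=[CH:4]C1.N#C[C:7]#[C:6]C#N>>CO[C@:9]12C[C@H:4]([CH:5]=[CH:2]1)[C:6](C#N)=[C:7]2C#N`.

The step drawn here, read from left to right, is a Diels-Alder reaction with an alkyne as the dienophile.

Which new bonds join the two molecules? Two bonds form: C9-C7, from the methoxy-bearing end of the diene to one alkyne carbon, and C4-C6, from the other end of the diene to the other alkyne carbon. No bond breaks.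

What becomes of the bonds already present between the reacting atoms? C9-C2 drops to a single bond. C5-C4 drops to a single bond. C2-C5 rises to a double bond. C7-C6, a triple bond in the alkyne, is a double bond in the product. The methoxy group, the two cyano groups and the ring's methylene carbon keep the bonds they have as drawn.

Which atoms take part at the saddle point? C9, C2, C5, C4, C6 and C7 are the reacting atoms, and they form a ring of six atoms there.

What is new in the product `CO[C@@:9]12[CH:2]=[CH:5][C@@H:4](C1)[C:6](C#N)=[C:7]2C#N`? The skeleton is bicyclic, with the methylene carbon as the bridge between C9 and C4. C9 bears the methoxy group and three ring carbons: C2, C7 and the methylene carbon. C4 keeps its hydrogen, with C5, C6 and the methylene carbon as neighbours. C2 and C5 share one carbon-carbon double bond, and C6 and C7, each with its cyano group, share the other.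

In this class two molecules meet at the saddle point; level, geometries and harmonic frequencies: B3LYP-D3(BJ)/def2-SVP; ideal gases, 298.15 K, 1 atm each; barriers count from the separated molecules.

The Gibbs free energy of activation is the electronic barrier plus the changes in zero-point energy and thermal enthalpy, plus the entropy term, which is minus the temperature times the change in entropy.

This reaction's barrier: 2.2 kcal/mol in electronic energy, 14.2 kcal/mol in free energy; the correction is +12.0 kcal/mol.

The entropy term alone comes to +11.4 kcal/mol: at the saddle point two molecules move as one unit, and free motion has turned into vibration.

Over 78 counted reactions of the class: a median of +12.2 kcal/mol, +11.3 kcal/mol to +12.6 kcal/mol for four in five; here it lies inside that range.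

Among these reactions a correction of +12.2 kcal/mol brought the electronic barrier to the one in free energy, within a margin of 0.9 kcal/mol, in at least four cases in five.

Here: 2.2 kcal/mol plus 12.2 kcal/mol makes 14.4 kcal/mol, against 14.2 kcal/mol computed: 0.2 kcal/mol apart, inside the margin.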